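Reading the drawing: `N(/n1c(c2c([n:9]c1)[nH]nc2)=O)=C\c1ccc(c(c1)OC)O.C[CH2:8][Br:4]>>[CH2:8]([n+:9]1c2c(c(n(/N=C/c3cc(OC)c(O)cc3)c1)=O)cn[nH]2)C.[Br-:4]`. N9 is a ring nitrogen with no hydrogen on it, in the ring that carries the carbonyl group. One neighbour of N9 is a ring carbon bearing one hydrogen, and that carbon joins it to the ring nitrogen with the imine substituent. The other neighbour is a ring-fusion carbon, bonded to the nitrogen of the fused ring that bears hydrogen. C8 is a methylene carbon carrying a methyl group and Br4.

In kind, the step is an SN2 attack on an alkyl halide by a pyridine-type nitrogen.

N9-C8 forms and C8-Br4 breaks. Both reactants are neutral, and the product side holds a ring cation and bromide.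

The forecaster reasoned that this charge separation would have to be paid for in electronic energy. The forecaster thought the carbonyl group and the substituted ring nitrogen would make the ring electron-poor. N9 should then be a weaker nucleophile than the nitrogen of a simple pyridine. Bromide should be a good leaving group. The methyl group on C8 should slow the attack compared with a methyl halide. Long-range attraction between the partners should give some help. The forecaster concluded that a poor nucleophile and costly charge separation would make the transition state late. C8-Br4 should be strongly stretched there. N9-C8 should be fairly short, and it should stay clearly longer than in the product.

Now the geometry. Bromoethane carries C8-Br4 at 1.96 Å at the path's reactant end, and the product has N9-C8 measuring 1.49 Å at the product end of the path. The saddle point shows 1.89 Å for N9-C8 and 2.58 Å for C8-Br4 in the transition state.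

The guess of 1.98 Å for N9-C8 is 0.09 Å longer than the calculated value. For the breaking bond, the guess of 2.55 Å for C8-Br4 is 0.03 Å shorter than the calculated value.

Bond orders (Wiberg) and charges were computed with GFN2-xTB. The saddle point has N9-C8 with a bond order of 0.40 at the saddle point and C8-Br4 with a bond order of 0.48, and the three reacting atoms make an angle N9-C8-Br4 of 165° at the transition state.

Which partner gives electrons? The substrate has given up charge at the transition state, and the bromoethane has taken up charge at the saddle point.

How high is the step? The measure is gas-phase electronic energy, from the separated molecules, unless noted.

Behind the structures and energies stands OrbMol v2, a neural network potential.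

The climb comes out as a 35.8 kcal/mol barrier. The barrier comes from a single starting conformer.

The blind forecast of 30.0 kcal/mol for the barrier lies 5.8 kcal/mol under the calculated value. The potential mimics ωB97M-V in def2-TZVPD.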